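I start from the drawing. `CC(C)O/[C:8](=[C:2](\C)[CH-:4][N+:9]#[C:10]C)[CH3:7]>>CC(C)O[C:8](/[C:2](C)=[CH:4]\[N:9]=[CH:10]\C)=[CH2:7]` C8 carries an isopropoxy group and the methyl group whose carbon is C7. C8 is double-bonded to C2, and C2 carries its own methyl group. C2 is joined to C4, which bears one hydrogen and the formal negative charge. C4 is joined to N9, which bears the formal positive charge. N9 is triple-bonded to C10, and C10 carries a methyl group.

As drawn, from left to right, this step is a [1,6] shift of hydrogen from a methyl group, cis to the dipole on the far carbon of the vinyl group, to the nitrile carbon of a C-vinyl nitrile ylide, giving a 2-azatriene.

Now I track the atoms. H7 is bonded to C7 on the left and to C10 on the right. So H7-C7 breaks and H7-C10 forms. C7-C8 rises to a double bond. C2-C4 rises to a double bond. C8-C2 drops to a single bond. N9-C10 drops to a double bond. The two formal charges are gone in the product as drawn.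

That gives me my questions. How high is the saddle point? What becomes of that number when I change the kind of energy? What do other levels give on the same geometries? What does a continuum do? Where does the step end in energy?

One convention first: unless the sentence names something else, read every energy as electronic energy at ωB97M-V/def2-TZVP on geometries from B3LYP-D3(BJ)/def2-SVP in the gas phase and every barrier as measured from the minimum at the reactant end of the path. I take this as my base: the step has a barrier that comes to 12.5 kcal/mol in electronic energy above the minimum at the reactant end of the path at ωB97M-V/def2-TZVP//B3LYP-D3(BJ)/def2-SVP in the gas phase.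

Now the kind of energy. Zero-point energy is the vibrational energy that a molecule keeps even at absolute zero. With that term included, the step has a barrier that comes to 10.4 kcal/mol in electronic energy with zero-point energy above the minimum at the reactant end of the path at ωB97M-V/def2-TZVP//B3LYP-D3(BJ)/def2-SVP in the gas phase.

Next I go to enthalpy. I write down a barrier that comes to 9.6 kcal/mol in enthalpy above the minimum at the reactant end of the path at ωB97M-V/def2-TZVP//B3LYP-D3(BJ)/def2-SVP in the gas phase.

Then free energy, with every mode harmonic. I write down a barrier that comes to 11.6 kcal/mol in free energy (harmonic, 1 atm) above the minimum at the reactant end of the path at ωB97M-V/def2-TZVP//B3LYP-D3(BJ)/def2-SVP in the gas phase.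

The low modes get their own treatment next. I note a barrier that comes to 11.4 kcal/mol in free energy (low modes after Grimme, 1 atm) above the minimum at the reactant end of the path at ωB97M-V/def2-TZVP//B3LYP-D3(BJ)/def2-SVP in the gas phase.

The last change of this kind is the standard state. The harmonic treatment now gives a barrier that comes to 11.6 kcal/mol in free energy (harmonic, 1 M) above the minimum at the reactant end of the path at ωB97M-V/def2-TZVP//B3LYP-D3(BJ)/def2-SVP in the gas phase.

I go back to electronic energy, keep the geometries and change the method. With the saddle point and the minima on both sides kept as optimised at B3LYP-D3(BJ)/def2-SVP, the barrier in electronic energy above the minimum at the reactant end of the path in the gas phase comes to 8.7 kcal/mol at B3LYP-D3(BJ)/def2-SVP, 10.0 kcal/mol at B3LYP-D3(BJ)/def2-TZVP, 12.9 kcal/mol at M06-2X/6-311+G(d,p), 11.7 kcal/mol at M06-2X/6-31G(d) and 12.5 kcal/mol at ωB97M-V/def2-TZVP.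

Does a surrounding continuum move the barrier? I take one model and two solvents. The barrier, counted from the minimum at the reactant end of the path, rises by 1.1 kcal/mol on the way from the gas phase into the SMD (solvation model based on density) continuum model of toluene, at B3LYP-D3(BJ)/def2-SVP, in electronic energy. The barrier, counted from the minimum at the reactant end of the path, rises by 1.4 kcal/mol on the way from the gas phase into the SMD (solvation model based on density) continuum model of acetonitrile, at B3LYP-D3(BJ)/def2-SVP, in electronic energy.

Now I follow the step to its end. The step has a reaction energy that comes to -26.9 kcal/mol in electronic energy between the minima at the two ends of the path at ωB97M-V/def2-TZVP//B3LYP-D3(BJ)/def2-SVP in the gas phase.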